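A: How do these two molecules join into one ring, and how high is the barrier for that step?

B: Start with the ring of atoms in which the bonds change, and read it off the reaction: `CC(C)/[C:8](C)=[S+:5]/[O-:2].C[C:3]#[C:1]Br>>CC(C)[C@:8]1(C)[S:5][O:2][C:3](C)=[C:1]1Br`. At the transition state the five reacting atoms C8, S5, O2, C3 and C1 form that ring. Three of them come from the reactant `C/[C:8](=[S+:5]\[O-:2])C(C)C`, where C8 is double-bonded to S5 and S5 is singly bonded to O2. S5 carries a formal positive charge and O2 a formal negative one, so this molecule is neutral overall, with both charges inside its chain of three atoms. C8 holds two further groups, a methyl and an isopropyl.

The other two atoms come from the alkyne `C[C:3]#[C:1]Br`. C3 and C1 are joined by a triple bond, C3 carries a methyl group and C1 carries the bromine.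

Now pair the ends. The chain has C8 at one end and O2 at the other, and the alkyne offers two carbons, so two new bonds can close a ring. The product as drawn tells us which end goes where: `C[C:3]1=[C:1](Br)[C@:8](C)(C(C)C)[S:5][O:2]1`. C8-C1 forms, which ties C8 to the carbon with the bromine, and O2-C3 forms, which ties the oxygen to the carbon with the methyl group. Both belong to the same step. The C8-S5 bond drops to a single bond. The C1-C3 bond drops to a double bond, and that double bond stays inside the ring. The product has a five-membered ring and carries no formal charges. C8 now has four different neighbours: the methyl group, the isopropyl group, S5 and C1.

Energies are electronic, at B3LYP-D3(BJ)/def2-SVP; the barrier is counted from the complex of the two partners; each number in a solvent rests on single points at the gas-phase geometries and is set against the gas phase; 0.5 kcal/mol or less counts as about the same. The calculation gives this ring closure a barrier of 21.3 kcal/mol in the gas phase. The saddle point in question is the one where C8, S5, O2, C3 and C1 make up the ring. Acetonitrile raises the barrier by 1.5 kcal/mol in the conductor-like model and raises it by 0.8 kcal/mol in SMD. The bromine stays on C1 throughout the step. Toluene raises the barrier by 0.8 kcal/mol in the conductor-like model and raises it by 0.2 kcal/mol in SMD: the second counts as about the same as in the gas phase. Acetonitrile leaves the barrier 0.7 kcal/mol above where toluene leaves it, both in the conductor-like model. By charge is meant the IAO charge. The labelled atoms are C8, S5 and O2 of the chain and C3 and C1 of the alkyne, and at them C8-C1 and O2-C3 form while C8-S5 drops to a single bond and C1-C3 drops to a double bond. The labelled atoms bear 0.32 e less charge, whatever its sign, at the transition state than at the reactant end of the path. Take 100 steps computed alike whose labelled atoms bear over 0.10 e less charge, signs aside, at the transition state: acetonitrile in the conductor-like model lowers the barrier in 30 of them, leaves it about the same in 35 and raises it in 35; this step is among the 35 with the higher barrier; in SMD acetonitrile raises this step's barrier.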